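The bonds to be made and broken are read off `C[C@H:9]1C[NH:5][C@H]1C#N>>C[C-:9]1C[NH2+:5][C@H]1C#N`: N5-H9 forms and C9-H9 breaks. A class here gathers steps in which the same bonds change; in this step a hydrogen-nitrogen bond forms and a carbon-hydrogen bond breaks; its fellow members are steps that start from one molecule, from two public data sets, recomputed here. In the steps of one class the same bonds change and the same ones share an atom; the members have at most 9 non-hydrogen atoms. The reactant `C[C@H:9]1C[NH:5][C@H]1C#N` is a neutral saturated four-membered ring of one nitrogen and three carbons, drawn with two stereocentres. N5 is a secondary amine nitrogen: it carries one hydrogen and two ring bonds, one to a methylene carbon and one to the carbon that bears the cyano group. C9 is the ring atom opposite N5, bonded to those same two ring carbons, and it carries a methyl group and H9. N5 and C9 share no bond, and one ring carbon stands between them on either path around the ring. H9 travels from carbon to a nitrogen two bonds away from it. The cyano-bearing carbon, bonded to both reacting atoms, is one of the stereocentres and C9 is the other. In the product `C[C-:9]1C[NH2+:5][C@H]1C#N`, N5 bears two hydrogens and a formal positive charge, and C9 bears the methyl group, no hydrogen and a formal negative charge, drawn without a stereo descriptor. Counted from the minimum at the reactant end of the path: electronic energies, gas phase, geometries from B3LYP-D3(BJ)/def2-SVP throughout. The barrier of this step: 79.7 kcal/mol at B3LYP/def2-SVP; 79.6 kcal/mol at B3LYP-D3(BJ)/def2-SVP; the move, -0.1 kcal/mol. That move has a median of -0.2 kcal/mol in its class (223 steps computed alike) and runs from -0.6 kcal/mol to +0.2 kcal/mol in eight of ten: this step lies inside that span. A small median move, -0.2 kcal/mol: the allowance is what to mind; take the barrier at B3LYP/def2-SVP of a next step computed alike and add the median of its class; the barrier at B3LYP-D3(BJ)/def2-SVP should lie within 0.4 kcal/mol of that: eight of ten or more of the counted steps lay inside. Taken as it is, this step's barrier at B3LYP/def2-SVP misses the one at B3LYP-D3(BJ)/def2-SVP by 0.1 kcal/mol; with the median added it reads 79.5 kcal/mol and misses by 0.1 kcal/mol: within the allowance. This step is one of the 223 steps counted.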